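Let us start at the board with what is drawn: `C1CC[S:7]C1.C=CC[CH2:9][Cl:4]>>C=CC[CH2:9][S+:7]1CCCC1.[Cl-:4]`. The sulfide `C1CC[S:7]C1` is a ring of five atoms. S7 is its one heteroatom, with a methylene group on either side. In the alkyl halide `C=CC[CH2:9][Cl:4]`, C9 is the end carbon of a chain of four carbons, and it bears Cl4. A single methylene group separates C9 from the double bond at the far end of that chain. On the right, S7 carries a positive formal charge and three carbons, and Cl4 stands alone as an anion. So S7-C9 forms and C9-Cl4 breaks.

The step drawn here, read from left to right, is a bimolecular alkylation of a sulfide by an alkyl halide to a sulfonium salt.

From these structures one would expect the sulfur to attack C9 from the side opposite the chlorine. The forecaster reasoned that both partial bonds should be present at the saddle point, and it expected no intermediate and a path in one stage. The forecaster judged that the double bond stood too remote from C9 to stabilize charge there by conjugation. A neutral sulfide, an unactivated primary carbon and a moderate leaving group should make for a climb that pays for creating an ion pair. The forecaster thought that this ion pair would lie not strongly below the neutral complex, and it expected a central transition state. The forecaster expected the change at C9-Cl4 to come earlier than the change at S7-C9, since the polarizable chloride should stretch easily while the sulfur would still have positive charge to build.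

Now we bring in the calculation: the level is B3LYP-D3(BJ)/ma-def2-SVP (with p functions on hydrogen) in a conductor-like polarizable continuum model of acetonitrile and the energies are given in electronic energy, unless something else is named; a barrier is counted from the complex of the two partners; the geometries were optimised in that medium too. By bond order is meant the Wiberg bond order in the IAO basis, by charge the IAO charge. As for the shape of the path, the blind forecast that the path would run in one stage holds: the path has a single stage.

Our eyes go to C9 and its neighbours S7 and Cl4: at 26% of the stretch of the path in which the bonds change the electronic energy at B3LYP-D3(BJ)/ma-def2-SVP (with p functions on hydrogen) in a conductor-like polarizable continuum model of acetonitrile is 13.6 kcal/mol above the complex of the two partners, with S7-C9 at 2.74 Å (bond order 0.16), C9-Cl4 at 2.19 Å (0.67).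

Where does the transition state lie? The transition state lies at 45% of the stretch of the path in which the bonds change. The blind forecast that the transition state would be central holds: the two forming and breaking bonds have made 45% of their change in bond order at the transition state, on average: by that measure (under 40% early, over 60% late) it is central; where it lies on the way, in per cent of the stretch, is another measure.

How high is the climb? The climb comes out as a 23.7 kcal/mol barrier in electronic energy above the complex of the two partners at ωB97M-V/def2-TZVP//B3LYP-D3(BJ)/ma-def2-SVP (with p functions on hydrogen) in a conductor-like polarizable continuum model of acetonitrile. Next to it stands a 16.1 kcal/mol barrier in electronic energy above the complex of the two partners at B3LYP-D3(BJ)/ma-def2-SVP (with p functions on hydrogen) in a conductor-like polarizable continuum model of acetonitrile. The blind forecast of 24.0 kcal/mol for the barrier in electronic energy above the complex of the two partners at B3LYP-D3(BJ)/ma-def2-SVP (with p functions on hydrogen) in a conductor-like polarizable continuum model of acetonitrile was 7.9 kcal/mol too high.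

Turning to the sequence, the blind forecast that C9-Cl4 would change before S7-C9 along the path has the numbers leaning for it: the bond orders put C9-Cl4 ahead, though the lead is not wide enough on every measure for a firm call.

We look once again at S7-C9 and C9-Cl4, where at 49% of the stretch of the path in which the bonds change the electronic energy at B3LYP-D3(BJ)/ma-def2-SVP (with p functions on hydrogen) in a conductor-like polarizable continuum model of acetonitrile is 16.0 kcal/mol above the complex of the two partners, with S7-C9 at 2.51 Å (bond order 0.41), C9-Cl4 at 2.43 Å (0.39).

The point at 49% of that stretch is not the path's end: its energy stands 25.8 kcal/mol above the minimum at the product end of the path. The calculation finds a -9.8 kcal/mol reaction energy in electronic energy between the minima at the two ends of the path at B3LYP-D3(BJ)/ma-def2-SVP (with p functions on hydrogen) in a conductor-like polarizable continuum model of acetonitrile.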